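Question: which bonds change when the trifluoromethyl pyrone meets the pyridyl alkyne, and what does each reacting atom bear in the product?

As drawn in `O=c1o[cH:2][cH:8][cH:4][c:1]1C(F)(F)F.c1ccc([C:9]#[CH:7])nc1>>O=C1O[C@@H:2]2[CH:8]=[CH:4][C@@:1]1(C(F)(F)F)[C:9](c1ccccn1)=[CH:7]2`, the trifluoromethyl group sits on C1, next to the carbonyl carbon of the ring ester, while C2, at the other reacting end of the ring, is bonded to the ring oxygen and carries one hydrogen. The step drawn here, read from left to right, is a Diels-Alder reaction of a 2-pyrone with an alkyne. Between these two ends lie C4 and C8, each with one hydrogen; the ring as drawn links C1 to C4, C4 to C8 and C8 to C2. On the alkyne, C9 bears the pyridine ring, joined through the carbon next to the ring nitrogen, and C7 carries one hydrogen.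

Two bonds form: C1-C9 and C2-C7. C4-C8 rises to a double bond, C1-C4 and C8-C2 each drop to a single bond, and the triple bond C9-C7 becomes a double bond. The carbonyl group, the ring oxygen, the trifluoromethyl group and the pyridine ring keep their bonds as drawn.

The product is a bicycle with a new six-membered carbon ring, bridged by the ester unit. That ring runs through C1, C4, C8, C2, C7 and C9. C1 now bears the trifluoromethyl group, the carbonyl carbon, C4 and C9, and has no hydrogen. C2 bears the ring oxygen, one hydrogen, C8 and C7.

On geometries from B3LYP-D3(BJ)/def2-SVP throughout: electronic energies in the gas phase, with barriers from the separated molecules. 22.7 kcal/mol at M06-2X/def2-TZVP, 22.7 kcal/mol at ωB97M-V/def2-TZVP: this step's barrier moves by 0.0 kcal/mol between the two. That move has a median of -0.6 kcal/mol in its class (30 steps computed alike) and runs from -1.0 kcal/mol to -0.2 kcal/mol in eight of ten: this step lies over the upper end of that span. In eight of ten or more of these steps the class's median, added to the barrier at M06-2X/def2-TZVP, gave the barrier at ωB97M-V/def2-TZVP to within 0.4 kcal/mol: on a next step of the class computed alike allow for that much. On this step itself 22.7 kcal/mol with the median added gives 22.1 kcal/mol, 0.6 kcal/mol from the 22.7 kcal/mol at ωB97M-V/def2-TZVP: outside that allowance; with nothing added the two barriers lie 0.0 kcal/mol apart; this step is itself among the 30 steps counted.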